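On seeing `O=C1CC[N+:8](=[CH2:1])[N-:9]1.Brc1ccc(C[C:3]#[CH:5])cc1>>O=C1CC[N:8]2[CH2:1][CH:5]=[C:3](Cc3ccc(Br)cc3)[N:9]12`, the forecaster thought that a stabilized azomethine imine should add readily to an unactivated alkyne. The step drawn here, read from left to right, is a 1,3-dipolar cycloaddition of an azomethine imine to an alkyne. Partner A is `[CH2:1]=[N+:8]1CCC(=O)[N-:9]1`, which bears C1, N8 and N9, and partner B is `[CH:5]#[C:3]Cc1ccc(Br)cc1`, which bears C3 and C5.

As drawn, C1 is the methylene carbon doubly bonded to N8, which carries the formal positive charge. N9 carries the formal negative charge and is joined to N8 and to the carbonyl group of the ring. In partner B, C5 is the terminal carbon of the triple bond, and C3 bears the bromobenzyl group. The bonds C1-C5 and N9-C3 form. C1-N8 drops to a single bond, and the triple bond C5-C3 becomes a double bond. The product carries two five-membered rings that share one edge.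

From that first reading the forecaster guessed a barrier above the complex of the two partners. The forecaster reasoned that N8 should draw density from C1 and leave it the electron-poor end of partner A. It expected N9 to be the electron-rich end despite a lone pair shared with the lactam carbonyl. The forecaster assumed that C5 would carry the larger share of the occupied pi orbital of partner B because C3 would be the more substituted end. It concluded that the strongest interaction should lie between C1 and C5, and that C1-C5 should be noticeably more advanced than N9-C3. It expected N9-C3 to stay clearly longer than C1-C5 at the saddle point. The forecaster reasoned that an appreciably exothermic step with a real barrier should sit neither very early nor late. The forming bonds should be stretched beyond their final lengths, and the alkyne should already be bent. The forecaster judged the transition state central.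

Now the energies. For these, what follows is electronic energy with zero-point energy at ωB97M-V/def2-TZVP on geometries from B3LYP-D3(BJ)/def2-SVP in the gas phase, with each barrier counted from the complex of the two partners, wherever nothing else is named. The path has a single stage. The step faces an 18.1 kcal/mol barrier at ωB97M-V/def2-TZVP//B3LYP-D3(BJ)/def2-SVP in the gas phase, in electronic energy with zero-point energy, above the complex of the two partners. The blind forecast of 16.5 kcal/mol for the barrier in electronic energy with zero-point energy above the complex of the two partners at ωB97M-V/def2-TZVP//B3LYP-D3(BJ)/def2-SVP in the gas phase came out 1.6 kcal/mol too low, which counts as a hit. Past the saddle point the path runs on to the product, with a -44.7 kcal/mol reaction energy at ωB97M-V/def2-TZVP//B3LYP-D3(BJ)/def2-SVP in the gas phase, in electronic energy with zero-point energy, between the minima at the two ends of the path.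

On the cost of deforming the two molecules, the electronic distortion energy of partner B at B3LYP-D3(BJ)/def2-SVP in the gas phase, 10.6 kcal/mol, is smaller than that of partner A, 12.4 kcal/mol. Against that stands an electronic interaction energy of -22.2 kcal/mol between the two distorted partners at the transition state at B3LYP-D3(BJ)/def2-SVP in the gas phase. Among the frontier orbitals stand the HOMO of partner A at -6.2 eV at B3LYP-D3(BJ)/def2-SVP and the LUMO of partner A at -1.7 eV at B3LYP-D3(BJ)/def2-SVP. On the other side stand the HOMO of partner B at -6.6 eV at B3LYP-D3(BJ)/def2-SVP and the LUMO of partner B at -0.7 eV at B3LYP-D3(BJ)/def2-SVP. The gap from the HOMO of partner A to the LUMO of partner B at B3LYP-D3(BJ)/def2-SVP, 5.5 eV, is larger than the gap from the HOMO of partner B to the LUMO of partner A at B3LYP-D3(BJ)/def2-SVP, 4.9 eV.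

Next comes the geometry of the forming bonds. The optimised structure shows a C1-C5 distance of 2.12 Å at the transition state, set against a C1-C5 distance of 1.51 Å at the product end of the path. The blind forecast of 2.20 Å for C1-C5 at the transition state came out 0.08 Å too long, which counts as a hit. The second new bond appears in the calculation with an N9-C3 distance of 2.40 Å, set against an N9-C3 distance of 1.40 Å at the product end of the path. The blind forecast of 2.50 Å for N9-C3 at the transition state came out 0.10 Å too long, which counts as a hit.

How far have the bonds come at the saddle point? For the bonding itself, the bond orders are of Wiberg's kind, in the IAO basis and the charges are IAO charges, at B3LYP-D3(BJ)/def2-SVP. The forming bonds carry a C1-C5 bond order of 0.38 at the transition state and an N9-C3 bond order of 0.22. The two bonds of the starting molecules stand at a C1-N8 bond order of 1.38 and a C5-C3 bond order of 2.49. C1-C5 stands at 37% of its change in bond order, and N9-C3 stands at 20% of its change in bond order. On average the two forming bonds stand at 28% of their change in bond order. The blind forecast that the transition state would be central does not hold: the saddle point is early.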